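I read the two reactants as drawn. The methyl member is `[H]/N=[C:1](/[C:4](C)=O)[C:2](C)=[CH2:3]`, the amino member is `[H]/N=[C:1](/[C:4](C)=O)[C:2](N)=[CH2:3]`. In both, C1 is an imine carbon. It bears the acetyl group through C4, and it is bonded to C2. C2 is double-bonded to the methylene carbon C3. The one group that varies sits on C2.

Now the products, `C[C:4](=O)[CH2:3][C:2](C)=[C:1]=N` and `C[C:4](=O)[CH2:3][C:2](N)=[C:1]=N`. The acetyl carbon sits on the methylene carbon. I list the bonds. C4-C3 forms. C1-C4 breaks. C2-C3 drops to a single bond. C1-C2 rises to a double bond. The four reacting atoms make a ring of four at the saddle point. C2 keeps the same bonded neighbours in reactant and product. It stands between C1 and C3, two of the ring atoms whose neighbours change.

What would one expect from that alone? The forecaster reasoned that the decisive point would be how readily C3 pushes electron density toward C4. It reasoned that an amino group on C2 would feed its lone pair toward C3, and that the electron deficiency emerging on C2 would spread onto nitrogen. A methyl group was thought to offer only weak help of that kind. The forecaster thought the amino reactant would itself be somewhat stabilised through C2 and C1, so the difference should stay limited. The amino member was expected to have the lower barrier, and the gap was expected to be clear.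

I need energies now, and a convention for them: barriers are counted from the reactant as the data set optimised it on its own; unless something else is named they are given in electronic energy, in the gas phase, at B3LYP-D3/TZVP. The energies are the RGD1 data set's own, at B3LYP-D3/TZVP; the set assigned each saddle point to its reaction with a trained classifier and reports no path followed from any of them at a DFT level; bond orders and charges are ours, at B3LYP-D3(BJ)/def2-SVP on the data set's geometries.

On which member it is: the blind forecast that the amino member would have the lower barrier holds: the barrier in electronic energy at B3LYP-D3/TZVP in the gas phase (above the reactant as the data set optimised it on its own) for the methyl member, 68.9 kcal/mol, is higher than that for the amino member, 63.5 kcal/mol. The calculation gives the difference directly: the barrier in electronic energy at B3LYP-D3/TZVP in the gas phase (above the reactant as the data set optimised it on its own) of the amino member lies 5.4 kcal/mol below that of the methyl member. On the size of the gap: the blind forecast of 6.0 kcal/mol for the gap by which the amino member would lie below the other, both barriers taken in electronic energy at B3LYP-D3/TZVP in the gas phase (above the reactant as the data set optimised it on its own), came out 0.6 kcal/mol too large, which counts as a hit.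

Next I set the two saddle points side by side. The varied group stands next to C3. I ask about the forming bond. The calculation finds that C4-C3 at the transition state of the amino member, 1.80 Å, is shorter than that bond at the transition state of the methyl member, 2.03 Å. Then the breaking bond, on the other side of C2: C1-C4 at the transition state of the methyl member, 1.97 Å, is longer than that bond at the transition state of the amino member, 1.82 Å. Within the methyl member, C4-C3 at the transition state of the methyl member, 2.03 Å, is longer than C1-C4, 1.97 Å. Within the amino member, C4-C3 at the transition state of the amino member, 1.80 Å, and C1-C4, 1.82 Å, are about the same.

Before I speak of charges or of how far a bond has changed: charges are IAO charges and bond orders are Wiberg bond orders in the IAO basis, at B3LYP-D3(BJ)/def2-SVP on the data set's geometries. On the two changing bonds: at the transition state of the amino member, C1-C4 is less advanced than C4-C3. On position, the transition state is central in both members. I check the charge at the methylene carbon, where the calculation finds that the charge on C3 at the transition state of the methyl member, -0.38 e, and that at the transition state of the amino member, -0.36 e, are about the same. At the imine carbon, the charge on C1 at the transition state of the methyl member, 0.11 e, is more positive than that at the transition state of the amino member, 0.08 e. The acetyl carbon carries 0.36 e on C4 at the transition state of the methyl member and 0.34 e on C4 at the transition state of the amino member.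

I look at the product side as well. The calculation finds that the reaction energy in electronic energy at B3LYP-D3/TZVP in the gas phase (between the molecules of the two sides, each as the data set optimised it on its own) for the amino member, 13.4 kcal/mol, is higher than that for the methyl member, 4.3 kcal/mol.

Which distance at the transition state goes with the lower barrier in this pair?

In this pair the lower barrier in electronic energy at B3LYP-D3/TZVP in the gas phase goes with the shorter C1-C4 distance at the transition state.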